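`[C@@H]1(CCCCCC)[CH:1][C:4](=[C:8](C)C)C(O1)=O.[CH:3](S(=O)(=O)c1ccccc1)=[CH2:7]`

The first thought on seeing the structures goes to the ring radical at C1 in `[C@@H]1(CCCCCC)[CH:1][C:4](=[C:8](C)C)C(O1)=O.[CH:3](S(=O)(=O)c1ccccc1)=[CH2:7]>>c1cc(S([CH:3][CH2:7][C@H:1]2[C:4](C(O[C@@H]2CCCCCC)=O)=[C:8](C)C)(=O)=O)ccc1`. The drawing shows an attack of a carbon radical on an alkene that bears an acceptor group. The substrate is a five-membered lactone. C4 carries the exocyclic double bond to C8, and C8 bears two methyl groups. In the phenyl vinyl sulfone, C7 is the terminal methylene carbon and C3 bears the sulfonyl group. As drawn, C1-C7 forms, C7-C3 falls to a single bond, and the radical centre moves to C3.

The forecaster reasoned that the spin of the substrate was shared between C1 and C8 through the exocyclic double bond. It reasoned that addition at C1 would keep the tetrasubstituted alkene but give up this allylic delocalization. The step should therefore be only moderately exothermic, much less so than addition of a simple alkyl radical. That should make the transition state somewhat less early than usual. The forecaster expected the sulfonyl group to help in two ways. It reasoned that the two alkyl groups on C8 made the radical fairly electron-rich. Polar charge transfer towards the electron-poor sulfone should then aid the attack at C7. It thought that the sulfonyl group would give only weak stabilization to the developing radical at C3. The forecaster also reasoned that dispersion between the ring and the phenyl sulfone would bind the two partners before reaction. It argued that these contacts would be only partly kept at the transition state, which would raise the apparent barrier. The forecaster concluded that a delocalized radical adding with moderate driving force would have a forming C1-C7 bond slightly longer than a strongly late geometry would give.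

A neural network potential named OrbMol v2 produced the geometries and energies. Values are gas-phase electronic energy, measured from the complex of both partners.

Energy comes first. The climb to the transition state comes out as a barrier of 16.4 kcal/mol. The blind guess of 12.0 kcal/mol for the barrier lies 4.4 kcal/mol under the calculated value. The energy balance of the step is a reaction energy of -7.1 kcal/mol between the minima at either end. The barrier counts from a single conformer and arrangement of the partners, and a lower one is not ruled out.

Geometry comes next, with the bonds around the two reacting carbons. The vinyl unit of the sulfone shows a C7-C3 separation of 1.32 Å in the path's first minimum, C7-C3 at 1.36 Å at the saddle and C7-C3 at 1.48 Å at the product end of the path. The ring bond at the radical centre has C4-C1 measuring 1.38 Å at the start of the path, C4-C1 at 1.43 Å at the saddle point and C4-C1 at 1.51 Å at the path's product end. The exocyclic alkene bond has C4-C8 of length 1.39 Å at the reactant end, C4-C8 at 1.36 Å in the transition structure and C4-C8 at 1.34 Å at the path's end.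

The remaining bond is the new one. The product has a C1-C7 distance of 1.55 Å in the path's last minimum, and the saddle point has a C1-C7 distance of 2.12 Å at the transition state. The forecast of 2.25 Å for C1-C7 is 0.13 Å longer than the calculated value. The potential imitates ωB97M-V with def2-TZVPD.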